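What exactly is "the barrier" of this step, when one saddle point seems to come with several different numbers?

Let us begin with the drawing, `C[N+:1](C)([C@@H:8](c1ccccc1F)[CH:4]=[CH2:9])[O-:7]>>C[N:1](C)[O:7][CH2:9]/[CH:4]=[CH:8]/c1ccccc1F`. Nitrogen N1 carries a positive formal charge, two methyl groups and the negatively charged oxygen O7. Its fourth bond goes to C8, which bears a hydrogen, a benzene ring with fluorine in the ortho position, and a vinyl group made up of C4 and the terminal carbon C9.

The step drawn here, read from left to right, is a [2,3]-Meisenheimer rearrangement of an allylic amine oxide.

On the way to `C[N:1](C)[O:7][CH2:9]/[CH:4]=[CH:8]/c1ccccc1F`, the bond C9-O7 forms and C8-N1 breaks, while C4-C8 rises to a double bond and C9-C4 drops to a single bond. O7 stays on N1, and the fluorinated ring stays on C8.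

The drawing tells us which bonds change, and it leaves three questions open. How high does the saddle point stand? Does that height change when the bare electronic energy gives way to another kind of energy? And does it change when other levels of theory are applied to the same geometries?

We need a convention for the numbers: barriers are counted from the reactant at its lowest located minimum; unless something else is named they are given in electronic energy, in the gas phase, at ωB97M-V/def2-TZVP//B3LYP-D3(BJ)/def2-SVP. On that footing, the calculation arrives at a barrier of 15.7 kcal/mol in electronic energy above the reactant at its lowest located minimum at ωB97M-V/def2-TZVP//B3LYP-D3(BJ)/def2-SVP in the gas phase.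

Now let us climb the ladder of energies one rung at a time. The vibrations enter through their zero-point contribution, which brings us to a barrier of 14.8 kcal/mol in electronic energy with zero-point energy above the reactant at its lowest located minimum at ωB97M-V/def2-TZVP//B3LYP-D3(BJ)/def2-SVP in the gas phase. The next rung holds a barrier of 14.6 kcal/mol in enthalpy above the reactant at its lowest located minimum at ωB97M-V/def2-TZVP//B3LYP-D3(BJ)/def2-SVP in the gas phase. Above it stands a barrier of 15.5 kcal/mol in free energy (harmonic, 1 atm) above the reactant at its lowest located minimum at ωB97M-V/def2-TZVP//B3LYP-D3(BJ)/def2-SVP in the gas phase.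

The treatment of low modes after Grimme places each vibration's entropy between that of a harmonic oscillator and that of a free rotor, the softer the vibration the closer to the rotor, while zero-point energy and enthalpy stay harmonic. With that treatment, the calculation has a barrier of 15.1 kcal/mol in free energy (low modes after Grimme, 1 atm) above the reactant at its lowest located minimum at ωB97M-V/def2-TZVP//B3LYP-D3(BJ)/def2-SVP in the gas phase.

The standard state is the final setting on this ladder. Switching it, the harmonic treatment offers a barrier of 15.5 kcal/mol in free energy (harmonic, 1 M) above the reactant at its lowest located minimum at ωB97M-V/def2-TZVP//B3LYP-D3(BJ)/def2-SVP in the gas phase. The Grimme treatment offers a barrier of 15.1 kcal/mol in free energy (low modes after Grimme, 1 M) above the reactant at its lowest located minimum at ωB97M-V/def2-TZVP//B3LYP-D3(BJ)/def2-SVP in the gas phase.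

Now hold the geometries still and vary only the method behind the energy. On the geometries optimised at B3LYP-D3(BJ)/def2-SVP, the saddle point's and those of the minima on both sides, the barrier in electronic energy above the reactant at its lowest located minimum in the gas phase comes to 6.3 kcal/mol at B3LYP-D3(BJ)/def2-SVP, 14.9 kcal/mol at M06-2X/6-31G(d), 8.9 kcal/mol at PBE0-D3(BJ)/def2-SVP, 13.4 kcal/mol at ωB97X-D/def2-TZVP and 15.7 kcal/mol at ωB97M-V/def2-TZVP.

Each of these can also be set against the level that supplied the geometries, one comparison at a time. First, in electronic energy in the gas phase, the change from B3LYP-D3(BJ)/def2-SVP to PBE0-D3(BJ)/def2-SVP//B3LYP-D3(BJ)/def2-SVP raises the barrier, counted from the reactant at its lowest located minimum, by 2.6 kcal/mol. Next, in electronic energy in the gas phase, the change from B3LYP-D3(BJ)/def2-SVP to ωB97X-D/def2-TZVP//B3LYP-D3(BJ)/def2-SVP raises the barrier, counted from the reactant at its lowest located minimum, by 7.1 kcal/mol. Finally, in electronic energy in the gas phase, the change from B3LYP-D3(BJ)/def2-SVP to M06-2X/6-31G(d)//B3LYP-D3(BJ)/def2-SVP raises the barrier, counted from the reactant at its lowest located minimum, by 8.6 kcal/mol.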